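`C1CC([CH2:11]/[CH:2]=[CH:9]\[CH:7]=[CH:6]/[CH:4]=[CH2:10])C1>>C1CC(/[CH:11]=[CH:2]/[CH:9]=[CH:7]\[CH:6]=[CH:4]/[CH3:10])C1`

`Clc1ccccc1[CH2:11]/[CH:2]=[CH:9]\[CH:7]=[CH:6]/[CH:4]=[CH2:10]>>Clc1ccccc1/[CH:11]=[CH:2]/[CH:9]=[CH:7]\[CH:6]=[CH:4]/[CH3:10]`

As drawn, from left to right, either reaction is a [1,7]-sigmatropic hydrogen shift.

The cyclobutyl member and the 2-chlorophenyl member share one reacting frame: a chain of seven carbon atoms, running C11, C2, C9, C7, C6, C4, C10. In each reactant, C2-C9, C7-C6 and C4-C10 are drawn as double bonds, so the chain holds a conjugated triene ending in the methylene carbon C10, while C11 is a saturated methylene carbon joined to C2 and bearing H11. In both reactions, H11-C10 forms and H11-C11 breaks. In the same step, C11-C2, C9-C7 and C6-C4 rise to double bonds, and C2-C9, C7-C6 and C4-C10 drop to single bonds. The one group that is changed sits directly on a reacting atom, C11. In the cyclobutyl member it is a four-membered carbon ring, attached through one ring carbon. In the 2-chlorophenyl member it is a benzene ring, attached through one ring carbon, with a chlorine atom on the neighbouring ring carbon. Each product has a methyl group at C10, bonded to C4, and a conjugated triene spanning C11 to C4, with the varied group on the double-bond carbon C11.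

Either member's barrier starts from the reactant at its lowest located minimum; which barrier is the lower is said only for gaps over 1.0 kcal/mol; the energies at both levels rest on the geometries optimised at B3LYP-D3(BJ)/def2-SVP; the barriers are given in electronic energy, in the gas phase. At B3LYP-D3(BJ)/def2-SVP, the cyclobutyl member has a barrier of 20.7 kcal/mol and the 2-chlorophenyl member one of 18.8 kcal/mol: the two lie 1.9 kcal/mol apart, and the 2-chlorophenyl member has the lower barrier. At ωB97M-V/def2-TZVP one finds a barrier of 26.9 kcal/mol for the cyclobutyl member and of 26.0 kcal/mol for the 2-chlorophenyl member: 0.9 kcal/mol apart, and so too close to call. The change from B3LYP-D3(BJ)/def2-SVP to ωB97M-V/def2-TZVP moves the cyclobutyl member's barrier by +6.2 kcal/mol and the 2-chlorophenyl member's by +7.2 kcal/mol; the gap, the 2-chlorophenyl member's barrier less the cyclobutyl member's, goes from -1.9 kcal/mol to -0.9 kcal/mol: a move of 1.0 kcal/mol. Over 164 counted pairs, made of 66 reactions of this class, barriers move by 6.2 kcal/mol in the median, gaps by 0.5 kcal/mol, each taken without its sign; in eight of ten pairs the gap moves by 0.8 kcal/mol at most; counted over the 102 pairs whose gap is called at B3LYP-D3(BJ)/def2-SVP: the same order at ωB97M-V/def2-TZVP in 79, the other order in none, too close to call in 23; the count takes in this pair too. When a further pair of the class is taken up, the estimate of the gap at ωB97M-V/def2-TZVP is the gap at B3LYP-D3(BJ)/def2-SVP, to within 0.8 kcal/mol in eight cases of ten; a single barrier is another matter: its median move, 6.2 kcal/mol, is at least twice the gap's, 0.5 kcal/mol; these numbers leave aside how near either level comes to the truth. This pair's own move of the gap, 1.0 kcal/mol, lies beyond the 0.8 kcal/mol that covers eight cases of ten; the 2-chlorophenyl member has the lower barrier at B3LYP-D3(BJ)/def2-SVP; at ωB97M-V/def2-TZVP the two are too close to call.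

How often such an estimate holds was counted on some computed cases of the class; for further cases it may hold less often.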